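Question: for the step below, what sits at the reacting atoms as drawn, and which bonds between labelled atoms change?

In the nitrile oxide `FC(F)(F)[C:2]#[N+:1][O-:9]` a trifluoromethyl group sits on C2, which is joined by a triple bond to N1; N1 carries the formal positive charge and its neighbour O9 the formal negative charge. In the imine `FC(F)(F)/[N:8]=[CH:3]/c1ccccc1` a double bond joins N8, which bears a trifluoromethyl group of its own, to C3, which bears a phenyl group and one hydrogen. The reaction as drawn is `FC(F)(F)[C:2]#[N+:1][O-:9].FC(F)(F)/[N:8]=[CH:3]/c1ccccc1>>FC(F)(F)[C:2]1=[N:1][O:9][C@H:3](c2ccccc2)[N:8]1C(F)(F)F`. The step drawn here, read from left to right, is a 1,3-dipolar cycloaddition of a nitrile oxide to an imine.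

Two bonds form: C2-N8 joins the carbon of the nitrile oxide to the nitrogen of the imine, and O9-C3 joins the oxygen of the nitrile oxide to the carbon of the imine. The product is `FC(F)(F)[C:2]1=[N:1][O:9][C@H:3](c2ccccc2)[N:8]1C(F)(F)F`, in which C2, N1, O9, C3 and N8 make up one ring. C2-N1 is drawn there as a double bond, and N8-C3 drops to a single bond. The product is drawn with no formal charge on N1 or O9. N8 now has three single bonds. C3 has four different neighbours, namely O9, N8, the phenyl group and hydrogen, and the product is drawn as one configuration at this stereocentre.

Nothing was optimised in a solvent model: the gas-phase geometries are kept, and the energy in such a model is computed on them as they are; as its zero a barrier has the separated molecules; barriers are told in electronic energy, at B3LYP-D3(BJ)/def2-SVP. This step's barrier is 6.3 kcal/mol in the gas phase and 7.3 kcal/mol in a conductor-like polarizable continuum model of toluene, and the shift is +1.0 kcal/mol. With 73 steps of this class counted, the shifts centre on a median of +1.1 kcal/mol, with eight of ten inside +0.4 kcal/mol to +1.7 kcal/mol; this step belongs to those counted and lies within that span. With a further step of the class in view, the barrier in the conductor-like model of toluene is estimated as the one in the gas phase plus 1.1 kcal/mol; the margin on that is 0.7 kcal/mol, the farthest that the span runs from its median; no error of a continuum model is in that margin, only the spread of the shift; with 0.7 kcal/mol of margin on 1.1 kcal/mol, eight cases of ten share the sign of the shift, while its size runs from +0.4 kcal/mol to +1.7 kcal/mol. For the step at hand, 6.3 kcal/mol plus 1.1 kcal/mol gives 7.4 kcal/mol; the calculation in the conductor-like model of toluene gives 7.3 kcal/mol; the gap, 0.1 kcal/mol, lies inside the margin; with nothing added the gap would be 1.0 kcal/mol.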